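Let us begin with what stands on the board. One partner is `C=C[N:8]=[CH2:2]`: the nitrogen N8 is doubly bonded to the methylene carbon C2 and carries a vinyl group on its other side. The second partner is `[CH2:6]=[CH:7][CH3:4]`: a methyl carbon C4 bearing H4, joined to C7, which is doubly bonded to the terminal methylene C6. Nothing else sits on these atoms; all remaining places are filled by hydrogen. The product is `C=CCN(C)C=C`, and the whole change, with labels, is `C=C[N:8]=[CH2:2].[CH3:4][CH:7]=[CH2:6]>>C=C[N:8]([CH3:2])[CH2:6][CH:7]=[CH2:4]`.

Now the bonds. C6-N8 forms and H4-C2 forms, while C4-H4 breaks. C4-C7 rises to a double bond, C7-C6 drops to a single bond, and C2-N8 drops to a single bond. The reacting atoms H4, C4, C7, C6, N8 and C2 make a ring of six atoms at the transition state.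

What would one say from the drawing alone? The forecaster reasoned that neither partner offers a polarity suited to these bond changes, so the barrier should be high. It reasoned that the nitrogen must bond to a plain alkene end, and that the hydrogen must land on the imine carbon. The forecaster thought that the vinyl group on nitrogen would give no help to the carbon that receives the hydrogen. It expected the hydrogen to leave its strong bond to the methyl carbon before the imine carbon could take it up. The forecaster argued that a high barrier should go with a late transition state. It also expected one continuous passage across a single transition state, with no pause on the way.

We turn to the calculation, and we need two conventions. For the energies, unless something else is named, an energy here is an electronic energy at B3LYP-D3(BJ)/def2-SVP in the gas phase, and a barrier is counted from the complex of the two partners. For the bonding, bond orders are Wiberg bond orders in the IAO basis and charges are IAO charges.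

Where does the top of the path lie, and how do the three sigma bonds stand there? We look at the nitrogen-carbon contact and at the two bonds of the moving hydrogen: 57% into the stretch of the path in which the bonds change, the electronic energy at B3LYP-D3(BJ)/def2-SVP in the gas phase stands at 31.3 kcal/mol above the complex of the two partners; H4-C2 is 1.95 Å long (bond order 0.14), C6-N8 is 1.66 Å long (0.69), C4-H4 is 1.16 Å long (0.81). Concerning the place of the saddle point, the blind forecast that the transition state would be late does not hold: judged by how far the bond changes have come, the transition state is early.

Which bond moves when? In the computed sequence, along the path H4-C2 lags behind C6-N8. For the two bonds of the hydrogen itself, the blind forecast that C4-H4 would change before H4-C2 along the path stays open: the calculation does not settle it.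

Next we go to the product end of the stretch and look at the same three bonds again. There, 98% into the stretch of the path in which the bonds change, the electronic energy at B3LYP-D3(BJ)/def2-SVP in the gas phase stands at 1.1 kcal/mol above the complex of the two partners; H4-C2 is 1.12 Å long (bond order 0.88), C6-N8 is 1.49 Å long (0.95), C4-H4 is 1.87 Å long (0.07). The blind forecast that the path would run in one stage holds: the path runs in one stage.

How high is the climb? The path's own level yields a barrier of 31.3 kcal/mol in electronic energy above the complex of the two partners at B3LYP-D3(BJ)/def2-SVP in the gas phase. Single points on the same geometries return a barrier of 39.9 kcal/mol in electronic energy above the complex of the two partners at ωB97M-V/def2-TZVP//B3LYP-D3(BJ)/def2-SVP in the gas phase. On the height, the blind forecast of 42.0 kcal/mol for the barrier in electronic energy above the complex of the two partners at B3LYP-D3(BJ)/def2-SVP in the gas phase lies 10.7 kcal/mol over the calculated value.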